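Two molecules, two ways of joining them, and nothing yet to say which. The starting structures are the same on both paths: `Br[C:7]#[N+:6][O-:1]` and `O=C(OCc1ccccc1)[CH:3]=[CH2:8]`. In the first, C7 carries the bromine and is bonded to N6, and N6 to O1. In the second, C3 carries the ester group, and C8 is the methylene end of the double bond C3-C8.

Each end of the three-atom unit has to find an end of the double bond, and there are two ways to pair them. On the path named substituted carbon at carbon, the new bonds are C7-C3 and O1-C8: `Br[C:7]#[N+:6][O-:1].O=C(OCc1ccccc1)[CH:3]=[CH2:8]>>O=C(OCc1ccccc1)[C@H:3]1[C:7](Br)=[N:6][O:1][CH2:8]1`. On the path named substituted carbon at oxygen, the new bonds are C7-C8 and O1-C3: `Br[C:7]#[N+:6][O-:1].O=C(OCc1ccccc1)[CH:3]=[CH2:8]>>O=C(OCc1ccccc1)[C@H:3]1[O:1][N:6]=[C:7](Br)[CH2:8]1`. Each product is a ring of five atoms, `O=C(OCc1ccccc1)[C@@H:3]1[CH2:8][O:1][N:6]=[C:7]1Br` and `O=C(OCc1ccccc1)[C@@H:3]1[CH2:8][C:7](Br)=[N:6][O:1]1`. In the first product C3 is bonded to C7; in the second, C3 is bonded to O1. On either path C3-C8 drops to a single bond, and C7-N6 drops from a triple to a double bond.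

Some things have to be known before any verdict. How long are the new bonds at each transition state, and how far have they come? How high is each barrier above a common zero? And do the products tell the paths apart?

Start with the geometry, which needs no energy at all. In both transition states the reacting atoms form a ring of five atoms, and the carbonyl group on C3 is s-cis. Take the first path as drawn above. The optimised structure has 2.30 Å for C7-C3 and 2.23 Å for O1-C8 at the transition state of the substituted carbon at carbon path.

A distance alone is one measure; the other one here is the bond order. Bond orders are Wiberg bond orders in the IAO basis, at B3LYP-D3(BJ)/def2-SVP. With that in hand, C7-C3 has covered 25% of the way to its product bond order at the transition state of the substituted carbon at carbon path, and O1-C8 has covered 27% of the way to its product bond order. Is one of the two new bonds out in front? O1-C8 and C7-C3 are about equally far along at the transition state of the substituted carbon at carbon path.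

The second path has to face the same questions. Its saddle point shows 2.23 Å for C7-C8 and 2.45 Å for O1-C3 at the transition state of the substituted carbon at oxygen path. In terms of bond order, C7-C8 has covered 27% of the way to its product bond order, and O1-C3 has covered 18% of the way to its product bond order. Where do these saddle points stand between the starting structures and the products? The transition state is early in both paths.

Geometry has now said what it can, and the energies come next. Unless something else is named, barriers are counted from the separated molecules and given in electronic energy, in the gas phase, at ωB97M-V/def2-TZVP//B3LYP-D3(BJ)/def2-SVP. How high, then, are the two saddle points? In the calculation, going from the substituted carbon at carbon path to the substituted carbon at oxygen path raises the barrier in electronic energy above the separated molecules at ωB97M-V/def2-TZVP//B3LYP-D3(BJ)/def2-SVP in the gas phase by 1.4 kcal/mol, from 6.3 kcal/mol to 7.7 kcal/mol. With that gap on the table, the substituted carbon at carbon path is favoured over the substituted carbon at oxygen path, of the paths computed.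

Do the products separate the paths as well? The reaction energy in electronic energy between the separate, relaxed molecules of the two sides at ωB97M-V/def2-TZVP//B3LYP-D3(BJ)/def2-SVP in the gas phase on the substituted carbon at carbon path, -55.4 kcal/mol, and that on the substituted carbon at oxygen path, -55.1 kcal/mol, are about the same.

One last check concerns the level used for the geometries: how do the two barriers stand there? The barrier in electronic energy above the separated molecules at B3LYP-D3(BJ)/def2-SVP in the gas phase on the substituted carbon at carbon path, 1.3 kcal/mol, is lower than that on the substituted carbon at oxygen path, 2.6 kcal/mol.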